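`c1ccc([N+:3](=[CH2:5])[O-:2])cc1.c1cc([C:6]#[CH:1])co1`

Study notes on the phenyl nitrone step. In one molecule, N3 carries a phenyl ring and a formal positive charge. It is bonded to O2, which holds the formal negative charge, and double-bonded to C5, a methylene end with two hydrogens and no other substituent. So O2 and C5 are the two outer atoms of the chain O2, N3, C5. The other molecule has a carbon-carbon triple bond, C6-C1. C6 is the inner alkyne carbon and carries a furan ring, joined through a ring carbon that is not bonded to the furan oxygen. C1 is the terminal alkyne carbon and bears one hydrogen.

The reaction as drawn: `c1ccc([N+:3](=[CH2:5])[O-:2])cc1.c1cc([C:6]#[CH:1])co1>>c1ccc([N:3]2[CH2:5][C:6](c3ccoc3)=[CH:1][O:2]2)cc1`.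

The step drawn here, read from left to right, is a 1,3-dipolar cycloaddition of a nitrone to an alkyne.

Reading the drawing: two bonds form, C5-C6 and O2-C1. O2 ends up on the terminal carbon C1, and C5 on C6, the carbon with the furan. C5-N3 drops to a single bond, and C6-C1 is drawn double on the right. The new ring has five atoms: N3, C5, C6, C1 and O2. The phenyl ring stays on N3 and the furan stays on C6. C1 keeps its hydrogen and C5 keeps both of its. The formal charges on N3 and O2 are gone on the right.

Conventions for what comes next: here the level is B3LYP-D3(BJ)/def2-SVP in the gas phase, energies are told in electronic energy and a barrier is measured from the complex of the two partners, save where something else is named. Likewise, the charges are IAO charges and the bond orders are of Wiberg's kind, in the IAO basis.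

For the pairs C5 with C6 and O2 with C1, the point at 4% of the stretch of the path in which the bonds change has an electronic energy at B3LYP-D3(BJ)/def2-SVP in the gas phase of 7.1 kcal/mol above the complex of the two partners, with 2.72 Å for C5-C6 (bond order 0.06), 2.47 Å for O2-C1 (0.07).

Where does the transition state lie? The transition state comes at 41% of the stretch of the path in which the bonds change.

How far have the two forming bonds come at the transition state? The two forming bonds have made 30% of their change in bond order at the transition state, on average: by that measure (under 40% early, over 60% late) it is early; where it lies on the way, in per cent of the stretch, is another measure.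

And how high does it stand? The calculation gives a 14.3 kcal/mol barrier at B3LYP-D3(BJ)/def2-SVP in the gas phase, in electronic energy, above the complex of the two partners. Beside that barrier stands a 17.6 kcal/mol barrier at ωB97M-V/def2-TZVP//B3LYP-D3(BJ)/def2-SVP in the gas phase, in electronic energy, above the complex of the two partners.

The path has a single stage.

Back at C5-C6 and O2-C1, the point at 99% of the stretch of the path in which the bonds change has an electronic energy at B3LYP-D3(BJ)/def2-SVP in the gas phase of 35.0 kcal/mol below the complex of the two partners, with 1.56 Å for C5-C6 (bond order 0.96), 1.42 Å for O2-C1 (1.01).

The path goes on beyond the point at 99% of that stretch: the energy there is still 10.9 kcal/mol above the minimum at the product end of the path. The step comes out with a -45.9 kcal/mol reaction energy at B3LYP-D3(BJ)/def2-SVP in the gas phase, in electronic energy, between the minima at the two ends of the path.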